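I start with what is drawn. `CCO[c:11]1[cH:9][cH:1][c:8]([O:2][CH2:6]/[CH:10]=[CH:7]/C)[cH:4][cH:13]1>>CCO[C:11]1=[CH:9][C@H:1]([C@@H:7](C)[CH:10]=[CH2:6])[C:8](=[O:2])[CH:4]=[CH:13]1` On the left I see a benzene ring. C11 carries an ethoxy group. C8, across the ring from C11, carries the ether oxygen O2. C1 stands next to C8 and holds one hydrogen. From O2 a chain runs on: the methylene carbon C6, then C10, then C7, which bears a methyl group. C10 and C7 share a trans double bond. On the right C8 is a carbonyl carbon, and C1 carries a side chain through C7, which keeps its methyl group.

I name the changes. C1-C7 forms. O2-C6 breaks. C8-O2 rises to a double bond. C6-C10 rises to a double bond. C10-C7 drops to a single bond. The chain C1, C8, O2, C6, C10, C7 joins the two ends of the new bond.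

The step drawn here, read from left to right, is a Claisen-type [3,3]-sigmatropic rearrangement of an allyl vinyl or allyl aryl ether, sulfide or amine.

I want a measure of these changes. Bond orders are Wiberg bond orders in the IAO basis and charges are IAO charges.

Next I take up a blind forecast made from the structures alone. The forecaster reasoned from the barrier of a plain allyl phenyl ether. The forecaster thought the ethoxy group could help the attack of C1 only modestly. It thought the methyl group on C7 would give a slight stabilisation. The forecaster judged that the oxygen would hold its electrons readily. The ring carbon was thought to be reluctant to give up the stabilisation of its ring. O2-C6 should therefore lead and C1-C7 should trail. The forecaster expected a step of mild energy cost, and it expected a central transition state. A single smooth path with no intermediate was expected as well.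

Now I walk the path. What follows is electronic energy at B3LYP-D3(BJ)/def2-SVP in the gas phase, with each barrier counted from the minimum at the reactant end of the path, wherever nothing else is named. I watch C1-C7 and O2-C6. 24% into the stretch of the path in which the bonds change, the electronic energy at B3LYP-D3(BJ)/def2-SVP in the gas phase stands at 23.4 kcal/mol above the minimum at the reactant end of the path; C1-C7 is 2.53 Å long (bond order 0.10), O2-C6 is 1.82 Å long (0.64).

Where does the transition state lie? The transition state is reached at 56% of the stretch of the path in which the bonds change. The blind forecast that the transition state would be central holds: at the transition state the two forming and breaking bonds stand, on average, at 56% of their change in bond order; under 40% counts as early and over 60% as late, so it is central; the per cent of the stretch measures something else, the place on the way.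

Which bond moves sooner, O2-C6 or C1-C7? O2-C6 is half changed at 36% of the stretch of the path in which the bonds change, while C1-C7 is half changed at 65% of that stretch. The blind forecast that O2-C6 would change before C1-C7 along the path holds: along the path O2-C6 changes before C1-C7.

How high is the climb? The calculation reaches a barrier that comes to 38.3 kcal/mol in electronic energy above the minimum at the reactant end of the path at ωB97M-V/def2-TZVP//B3LYP-D3(BJ)/def2-SVP in the gas phase. Beside it stands a barrier that comes to 32.0 kcal/mol in electronic energy above the minimum at the reactant end of the path at B3LYP-D3(BJ)/def2-SVP in the gas phase. The blind forecast of 31.0 kcal/mol for the barrier in electronic energy above the minimum at the reactant end of the path at B3LYP-D3(BJ)/def2-SVP in the gas phase turned out 1.0 kcal/mol too low, which counts as a hit.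

How many stages does the path run in? The blind forecast that the path would run in one stage holds: the path runs in one stage.

I turn to C1-C7 and O2-C6 once more. 96% into the stretch of the path in which the bonds change, the electronic energy at B3LYP-D3(BJ)/def2-SVP in the gas phase stands at 20.3 kcal/mol above the minimum at the reactant end of the path; C1-C7 is 1.71 Å long (bond order 0.83), O2-C6 is 2.53 Å long (0.04).

The path goes on beyond the point at 96% of that stretch: the energy there is still 7.4 kcal/mol above the minimum at the product end of the path. The step carries a reaction energy that comes to 12.9 kcal/mol in electronic energy between the minima at the two ends of the path at B3LYP-D3(BJ)/def2-SVP in the gas phase.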